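At the reactant end of the path, before any bond has started to change, two separate molecules are present. The step as drawn is `CC(C)/[CH:1]=[S+:7]/[O-:5].FC(F)(F)C(F)(F)[CH:4]=[CH2:2]>>CC(C)[C@H:1]1[S:7][O:5][CH2:2][C@H:4]1C(F)(F)C(F)(F)F`. As drawn, from left to right, this step is a 1,3-dipolar cycloaddition of a sulfine (a thiocarbonyl oxide) to an alkene.

The sulfine `CC(C)/[CH:1]=[S+:7]/[O-:5]` has three atoms in its reacting unit: C1 is joined to S7 by a double bond as drawn, and S7 is joined to O5 by a single bond. S7 carries a formal positive charge and O5 a formal negative charge. C1 bears one hydrogen and an isopropyl group, whose central carbon is bonded directly to C1 and carries two methyl groups and a hydrogen. The alkene `[CH2:2]=[CH:4]C(F)(F)C(F)(F)F` has its double bond between C4 and C2. C2 is a methylene end with two hydrogens. C4 bears one hydrogen and a pentafluoroethyl group: the carbon attached to C4 holds two fluorine atoms, and the next carbon holds three.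

Two bonds form in this step. C1-C4 joins the carbon end of the sulfine to the substituted alkene carbon, and O5-C2 joins the oxygen end of the sulfine to the methylene end. C1-S7 drops to a single bond, and C4-C2 drops to a single bond. S7-O5 is drawn as a single bond on both sides of the arrow, and the drawn product carries neither formal charge. The product `CC(C)[C@H:1]1[S:7][O:5][CH2:2][C@H:4]1C(F)(F)C(F)(F)F` is a neutral ring of five atoms, read round as C1, S7, O5, C2, C4 and back to C1. Its sulfur and oxygen atoms are bonded to each other. The isopropyl group stands on C1, the ring carbon bonded to S7, and the pentafluoroethyl group stands on C4. These two ring carbons are bonded to each other, and each keeps one hydrogen and is a stereocentre as drawn. C2 is the ring methylene, bonded to O5 and C4. At the saddle point the reacting atoms form a ring of five atoms, and the arrangement is endo.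

Counted from the complex of the two partners, the energies are electronic, at B3LYP-D3(BJ)/def2-SVP in the gas phase; how far a bond has come is measured by the share made of its change in Wiberg bond order from end to end of the path. 14.3 kcal/mol is the barrier, -31.6 kcal/mol the reaction energy. At the saddle point C1-C4 measures 2.31 Å (bond order 0.35) and O5-C2 measures 1.98 Å (bond order 0.42). At the saddle point the two forming bonds have come 39% of their way on the mean; its class, 299 steps computed alike, has a median of 37%, with eight of ten from 33% to 39%: this step lies at the upper edge of that span, within a point of its end. Cut in two at their median reaction energy, -30.6 kcal/mol, these steps part so: the more downhill half has its saddle points at a median of 36%, the other half at 38%: in this class the bonds have come less far at the saddle points of the more downhill steps; this step is of the more downhill half. Three classes, computed alike and ordered by their median reaction energies, each with that median and, behind it, the median of how far the bonds have come at its saddle points: a 1,3-dipolar cycloaddition of a nitrile imine to an alkyne, 149 steps: -107.9 kcal/mol, 15%; this step's class, 299 steps: -30.6 kcal/mol, 37%; a [1,5]-sigmatropic hydrogen shift, 508 steps: -3.4 kcal/mol, 49%. On a next step of this step's class allow for 4 points to either side of the class's median: eight of ten or more of its steps lie within that; less far the more downhill that next step is. The def2-SVP basis is too small for the bonds of oxidised sulfur. On the same geometries the more reliable ωB97M-V/def2-TZVP gives this step a barrier of 23.4 kcal/mol and a reaction energy of -24.7 kcal/mol. At ωB97M-V/def2-TZVP the median reaction energy for this step's class would be about -27 kcal/mol in place of -30.6 kcal/mol.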